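Which bonds have to be made and which broken, and between which labelled atoms, in `COC(=O)[N-:4]/[N+:6](C)=[N:1]/C.c1cc([C:8]#[CH:5])co1>>COC(=O)[N:4]1[N:6](C)[N:1](C)[C:8](c2ccoc2)=[CH:5]1`?

The step drawn here, read from left to right, is a 1,3-dipolar cycloaddition of an azimine to an alkyne.

Two bonds have to be made: N1-C8 and N4-C5. Nothing has to break outright. N1-N6 drops to a single bond. C8-C5, a triple bond in the alkyne, is a double bond in the product.

The left side holds two molecules. The azimine is an open chain of three nitrogens, N4, N6 and N1, with a formal negative charge on N4 and a formal positive charge on N6. N4 carries a methoxycarbonyl group, and N6 and N1 each carry a methyl group. The alkyne is a furan ring that bears the triple bond on a ring carbon not bonded to the ring oxygen: C8 is the alkyne carbon attached to the furan ring, and C5 is the terminal carbon, which carries a hydrogen.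

The right side holds one molecule, `COC(=O)[N:4]1[CH:5]=[C:8](c2ccoc2)[N:1](C)[N:6]1C`. N1-C8 joins the chain's methyl-bearing end to the carbon that carries the furan ring, and N4-C5 joins the end with the methoxycarbonyl group to the carbon that carries the hydrogen. The chain and the two alkyne carbons make up a ring of five atoms, and the drawing shows no formal charge on N4 or N6 there.

Geometries, harmonic frequencies and energies are all computed at B3LYP-D3(BJ)/def2-SVP in the gas phase; a reaction energy here is the product side's energy less the reactant side's, taken between the separate, relaxed molecules of the two sides; in this class two molecules become one. The correction of this step is +4.1 kcal/mol: its reaction energy is -66.0 kcal/mol in electronic energy and -61.9 kcal/mol with zero-point energy. Every vibration keeps some energy even at absolute zero, its zero-point energy; two molecules end as one, so free motion has turned into further vibrations, and the product side holds more zero-point energy. Class aside, over 22,029 computed steps in which two molecules become one, none larger than 28 non-hydrogen atoms, the median correction is +4.5 kcal/mol, four in five from +3.4 kcal/mol to +5.6 kcal/mol; without a class to go by, the estimate is the electronic reaction energy plus 4.5 kcal/mol, give or take 1.1 kcal/mol. That count is mostly of cycloadditions, though, and a whole class of any kind can lie outside its margin. Within the class, over 413 counted steps, the correction has its median at +4.1 kcal/mol; +3.6 kcal/mol to +4.5 kcal/mol holds four of five; this step lies inside that range. With the class known, add 4.1 kcal/mol to a further step's electronic reaction energy to get the one with zero-point energy, with a margin of 0.5 kcal/mol (how far that range reaches from its median); neither margin says how accurate a reaction energy is at this level: each measures the spread of the correction. Worked on this step, the rule by the count of molecules gives -61.5 kcal/mol; computed: -61.9 kcal/mol; 0.4 kcal/mol apart, inside the count's margin of 1.1 kcal/mol. The class's rule on this step: -66.0 kcal/mol plus 4.1 kcal/mol gives -61.9 kcal/mol, which is the computed value to the tenth; of the two the class's rule lands nearer.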